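How high is the barrier for this step, and what can you read before you compute anything? Begin with the drawing.

`[Rh+2:5]<-1<-2<-3<-4(<-[cH]5[cH]1[cH]4[cH-]3[cH]25)([O:6]C(C)=[O:2])<-[n:4]1c(ccnc1Nc1ccc(N2CCC(C)CC2)cc1)-c1scc[cH:3]1>>[Rh+2:5]<-1<-2<-3<-4<-5(<-[cH]6[cH]1[cH]2[cH-]4[cH]63)(<-[O:6]=C([OH:2])C)[c:3]1c(-c2ccnc(Nc3ccc(N4CCC(C)CC4)cc3)[n:4]25)scc1`

The source of both geometries and energies is a neural network potential named OrbMol v2.

What sits on the metal? In the starting complex Rh5 bears cyclopentadienyl and acetate. Look further and you find N4, a ring nitrogen of a pyrimidine, also bonded to Rh5. That pyrimidine carries two substituents. On the carbon between its two nitrogens sits an amino link to a benzene ring, and the far end of that benzene ring holds a piperidine through the piperidine nitrogen, with a methyl group opposite that nitrogen. On the carbon next to N4 sits a thiophene, joined through the carbon beside its sulfur. C3 is the neighbouring ring carbon, and it holds H3.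

Which atoms move? In the drawing Rh5-C3 and H3-O2 form while C3-H3 breaks. The step is a carbon-hydrogen cleavage at rhodium in which a bound carboxylate takes the hydrogen. O2 and O6 are the two oxygens of the acetate, with O6 on Rh5. In the final drawing acetic acid stays on Rh5 through O6, and Rh5, N4, the two linking carbons and C3 make a five-membered ring.

Three questions remain open. Does C3 already reach the metal? At the start C3 touches Rh5, although the drawing gives no bond. Where does the count begin? The start is the form with one carboxylate arm free, and the cost of reaching it from the chelate is not counted. What about the charge? The system bears one positive charge overall, with no counterion.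

Now walk through the three points, and follow the hydrogen first. At the outset C3-H3 is 1.08 Å, at the top 1.30 Å. H3-O2 passes from 1.35 Å at the top to 0.98 Å at the finish. At the top the angle C3-H3-O2 comes to 170°. What does the metal do? At the top Rh5-C3 comes to 2.18 Å; it is 2.47 Å at the outset and 2.02 Å at the finish. And the oxygen that stays on the metal? Rh5-O6 is 2.08 Å at the top, against 2.04 Å at the outset and 2.14 Å at the finish. What about the angles at Rh5? The angle N4-Rh5-C3 is 78° at the top and 79° at the finish, and the angle O6-Rh5-C3 measures 100° at the top.

Last, the energies. OrbMol v2 was fitted to ωB97M-V/def2-TZVPD; a small network trained at this level on like steps corrected the electronic energies. The electronic energies hold no zero-point energy, while a hydrogen moves in this step. Barriers count from the first minimum, as gas-phase electronic energy. This step costs you an 8.1 kcal/mol barrier. The path began from a single initial conformer. Counted from the start, the final form is 10.0 kcal/mol lower, and it faces a return barrier of 18.1 kcal/mol.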